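One bond to make and one to break in `C[C:10]#[N+:6][N-:9][C:4](c1c(F)c(F)c(F)c(F)c1F)=[C:8](C)[CH3:1]>>C/[CH:10]=[N:6]/[N:9]=[C:4](/c1c(F)c(F)c(F)c(F)c1F)[C:8](C)=[CH2:1]`: H1-C10 forms, H1-C1 breaks. As drawn, from left to right, this step is a [1,6] shift of hydrogen from a methyl group, cis to the dipole on the far carbon of the vinyl group, to the nitrile carbon of an N-vinyl nitrile imine, giving an azine. This shift is one of two rival steps of this nitrile imine, and this calculation does not show it to beat the other, ring closure to a 4H-pyrazole.

Start with the left side, the nitrile imine. C10 carries a methyl group and is drawn triple-bonded to N6, which holds the formal plus charge. N6 is joined to N9, which holds the formal minus charge. N9 is joined to C4. C4 carries a phenyl ring with five fluorine atoms and is drawn double-bonded to C8. C8 carries two methyl groups; C1 is the carbon of one of them, with H1 among its three hydrogens.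

On the right side stands the azine, with no formal charges. H1 has passed from C1 to C10, which now bears a hydrogen beside its methyl group. N6-C10 is drawn there as a double bond, where the left side has a triple bond. C4-N9 rises to a double bond. C8-C4 drops to a single bond. C1-C8 rises to a double bond, and C1 becomes a methylene end with two hydrogens. C8 now bears one methyl group and that methylene end, and the unit hangs on C4 as an isopropenyl group. N6 and N9 each have a double bond to one carbon and a single bond to the other nitrogen.

The comparison is of electronic energies in the gas phase; by reaction energy is meant the difference between the reactant and the product, each at its lowest located minimum; both levels are run on one set of geometries, from B3LYP-D3(BJ)/def2-SVP. This step's reaction energy is -19.4 kcal/mol at M06-2X/def2-TZVP and -23.1 kcal/mol at ωB97M-V/def2-TZVP, a shift of -3.7 kcal/mol. In this class, with 99 steps counted, the median shift is -3.7 kcal/mol and eight of ten fall between -5.1 kcal/mol and -2.9 kcal/mol; this step is among those counted and lies inside that span. On a further step of the class, the estimate of the reaction energy at ωB97M-V/def2-TZVP is the value at M06-2X/def2-TZVP less 3.7 kcal/mol, with a margin of 1.4 kcal/mol, as far as that span reaches from the median; the margin is on the shift between the two levels alone, not on how accurate either level is. Worked on this step, -19.4 kcal/mol less 3.7 kcal/mol makes -23.1 kcal/mol: the value at ωB97M-V/def2-TZVP, to the tenth; taken over unchanged, the value at M06-2X/def2-TZVP would lie 3.7 kcal/mol from the one at ωB97M-V/def2-TZVP.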